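How high is the barrier in `[BH3-:1][NH3+:7].COC(=O)C[N:8]=[C:3](C)C>>[BH2:1][NH2:7].COC(=O)C[NH:8][CH:3](C)C`, and what does its transition state look like?

On first seeing these two structures, the forecaster thought that their polarity was well matched. It reasoned that the hydrogen on boron was electron rich and that the imine carbon was the electrophilic end. It judged H7 on N7 to be acidic and N8 to be the basic end.

Let me set out plainly what the drawing fixes. As drawn, from left to right, this step is a transfer of two hydrogens from an amine borane to an imine. Partner A is `[BH3-:1][NH3+:7]`, which bears H1, B1, H7 and N7, and partner B is `COC(=O)C[N:8]=[C:3](C)C`, which bears C3 and N8. In partner A, B1 and N7 are bonded to each other; B1 carries H1, and N7 carries H7. In partner B, C3 carries two methyl groups and is double bonded to N8. N8 is joined to a methylene group, and that group leads on to the ester group. Two bonds form, H1-C3 and H7-N8, and two break, B1-H1 and H7-N7. C3-N8 drops to a single bond.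

Now follow the forecast a little further. The forecaster expected the two methyl groups on C3 to make that carbon less electrophilic, and it reasoned that this would raise the cost of delivering the hydride a little. The forecaster inferred a height for the barrier above the encounter complex from these points. It reasoned that the hydride would move first and furthest because the boron-hydrogen bond was weak and boron would gain stabilization as it flattened. It expected the proton transfer to lag at the saddle point. The forecaster pictured H1-C3 as advanced and H7-N7 as slightly stretched. The forecaster balanced an advanced hydride transfer against a barely started proton transfer and concluded that the transition state would sit around the middle of the path.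

Now we can turn to the calculation, and we begin with the climb. Here barriers are counted from the complex of the two partners; unless something else is named they are given in electronic energy, in the gas phase, at ωB97M-V/def2-TZVP//B3LYP-D3(BJ)/def2-SVP. With the saddle point and the minima on both sides kept as optimised at B3LYP-D3(BJ)/def2-SVP, the barrier in electronic energy above the complex of the two partners in the gas phase comes to 19.5 kcal/mol at B3LYP-D3(BJ)/def2-SVP, 21.8 kcal/mol at M06-2X/6-311+G(d,p), 22.6 kcal/mol at M06-2X/6-31G(d), 16.8 kcal/mol at PBE0-D3(BJ)/def2-SVP and 24.3 kcal/mol at ωB97M-V/def2-TZVP. The blind forecast of 22.0 kcal/mol for the barrier in electronic energy above the complex of the two partners at ωB97M-V/def2-TZVP//B3LYP-D3(BJ)/def2-SVP in the gas phase was 2.3 kcal/mol too low. The step as a whole comes with a reaction energy in electronic energy between the minima at the two ends of the path at ωB97M-V/def2-TZVP//B3LYP-D3(BJ)/def2-SVP in the gas phase that comes to -20.4 kcal/mol.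

Next, what does it cost to bend each partner into shape? Here the electronic distortion energy of partner B at B3LYP-D3(BJ)/def2-SVP in the gas phase, 13.3 kcal/mol, is smaller than that of partner A, 31.1 kcal/mol. Set against this comes an electronic interaction energy of -42.7 kcal/mol between the two distorted partners at the transition state at B3LYP-D3(BJ)/def2-SVP in the gas phase.

Now let us look at the saddle point itself. The optimised structure carries a single imaginary frequency of 1307i cm-1. Of the stretching of the four forming and breaking bonds in the imaginary mode, H7-N8 makes up 43%, and of the stretching of the four forming and breaking bonds in the imaginary mode, H7-N7 makes up 43%. Take the carbon end of the hydride's journey. The path ends with H1-C3 at 1.11 Å at the product end of the path, and the saddle point has H1-C3 at 1.56 Å at the transition state. The forecast of 1.45 Å for H1-C3 was 0.11 Å too short. On the nitrogen side, the path opens with H7-N7 at 1.04 Å at the reactant end of the path, and the saddle point has H7-N7 at 1.27 Å at the transition state. The forecast of 1.12 Å for H7-N7 was 0.15 Å too short.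

That leaves the overall look of the saddle point. For this question, by bond order is meant the Wiberg bond order in the IAO basis, by charge the IAO charge, at B3LYP-D3(BJ)/def2-SVP. Around H7 the structure has H7-N7 with a bond order of 0.47 at the transition state and H7-N8 with a bond order of 0.43. Around H1 it has B1-H1 with a bond order of 0.62 and H1-C3 with a bond order of 0.30. Between the heavy atoms it has C3-N8 with a bond order of 1.42 and B1-N7 with a bond order of 0.94. H7-N7 and H7-N8 are about equally far along at the transition state, and at the transition state, B1-H1 and H1-C3 are about equally far along. By these bond orders the proton transfer is ahead, so the forecast that the hydride would lead and the proton lag does not hold. The path runs in one stage. The four forming and breaking bonds have made 39% of their change in bond order on average at the transition state. The blind forecast that the transition state would be central does not hold: this is an early transition state.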